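Look with me at the reaction as you have it drawn: `O=[C:5]([CH:2]=[N+:4]=[N-:3])[CH2:9]C1OCCO1>>[N:3]#[N:4].O=[C:5]=[CH:2][CH2:9]C1OCCO1`. What sits on the reacting atoms? C5 is a carbonyl carbon, and you can see that its two carbon neighbours are C2 and C9. C2 bears one hydrogen and the diazo group, with a formal plus charge on N4 and a formal minus charge on N3. C9 is a methylene carbon, and its other carbon neighbour belongs to a five-membered ring with two oxygen atoms. The step drawn here, read from left to right, is a Wolff rearrangement. Which bonds change? C2-N4 breaks, and N3 and N4 leave as dinitrogen, with N4-N3 now the triple bond of that molecule. C9-C5 breaks and C9-C2 forms, so the methylene carbon now stands on C2. And what is new in the organic product? C5-C2 rises to a double bond, which makes the product a ketene: C5 now bears its oxygen and C2, and C2 bears its hydrogen and C9.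

Gas phase, electronic energies, barriers from the reactant at its lowest located minimum; the geometries come from B3LYP-D3(BJ)/def2-SVP. This step's barrier reads 36.8 kcal/mol at M06-2X/def2-TZVP and 32.4 kcal/mol at ωB97M-V/def2-TZVP, a move by -4.4 kcal/mol. That move has a median of -4.0 kcal/mol in its class (107 steps computed alike) and runs from -4.3 kcal/mol to -3.7 kcal/mol in eight of ten: this step lies under the lower end of that span. For a next step computed alike expect the barrier at ωB97M-V/def2-TZVP within 0.3 kcal/mol of its barrier at M06-2X/def2-TZVP plus the class's median: eight of ten or more of the counted steps lay inside. 4.4 kcal/mol is this step's miss with nothing added, 0.4 kcal/mol its miss with the median added (36.8 kcal/mol gives 32.8 kcal/mol, against 32.4 kcal/mol at ωB97M-V/def2-TZVP); the second is outside the allowance. The 107 steps counted include this step.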